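`COCc1cccc([C:3]#[N+:9][S-:2])c1.Br[C:8]#[CH:5]`

What sits on the reacting atoms? C3 carries a benzene ring with a methoxymethyl group in the meta position, and C3 is triple-bonded to N9. N9 bears a positive formal charge and is joined to S2, which bears a negative one. In the other molecule, C8 carries bromine and C5 carries hydrogen, and a triple bond joins the two carbons.

The step as drawn is `COCc1cccc([C:3]#[N+:9][S-:2])c1.Br[C:8]#[CH:5]>>COCc1cccc(-[c:3]2[n:9][s:2][cH:5][c:8]2Br)c1`.

The step drawn here, read from left to right, is a 1,3-dipolar cycloaddition of a nitrile sulfide to an alkyne.

The new bonds are C3-C8 and S2-C5. The product holds a five-membered ring with nitrogen and sulfur next to each other.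

What would one guess from these structures alone? One would expect a fragile dipole with a weak nitrogen-sulfur bond to react readily. The forecaster reasoned that conjugation with the aryl group would make the dipole a little less reactive. It reasoned that bromine would lower the empty pi orbital of the alkyne and help the reaction. The forecaster expected a strongly negative reaction energy. Two pi bonds should give way to two sigma bonds, and a stabilized ring should replace a weakly bonded dipole.

How high is the barrier? Barriers are counted from the separated molecules; unless something else is named they are given in electronic energy, in the gas phase, at ωB97M-V/def2-TZVP//B3LYP-D3(BJ)/def2-SVP. The calculation gives a 10.8 kcal/mol barrier in electronic energy above the separated molecules at ωB97M-V/def2-TZVP//B3LYP-D3(BJ)/def2-SVP in the gas phase. The blind forecast of 11.0 kcal/mol for the barrier in electronic energy above the separated molecules at ωB97M-V/def2-TZVP//B3LYP-D3(BJ)/def2-SVP in the gas phase came out 0.2 kcal/mol too high, which counts as a hit.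

What happens as the kind of energy changes? With zero-point energy the saddle point has an 11.0 kcal/mol barrier in electronic energy with zero-point energy above the separated molecules at ωB97M-V/def2-TZVP//B3LYP-D3(BJ)/def2-SVP in the gas phase. Enthalpy comes to a 10.8 kcal/mol barrier in enthalpy above the separated molecules at ωB97M-V/def2-TZVP//B3LYP-D3(BJ)/def2-SVP in the gas phase. The harmonic treatment yields a 21.3 kcal/mol barrier in free energy (harmonic, 1 atm) above the separated molecules at ωB97M-V/def2-TZVP//B3LYP-D3(BJ)/def2-SVP in the gas phase. Grimme's treatment of the low modes yields a 22.6 kcal/mol barrier in free energy (low modes after Grimme, 1 atm) above the separated molecules at ωB97M-V/def2-TZVP//B3LYP-D3(BJ)/def2-SVP in the gas phase.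

The standard state of a free energy for dissolved molecules is a reference concentration, a molar one, at which each species is counted, in place of a reference pressure. At that standard state the harmonic figure is a 19.4 kcal/mol barrier in free energy (harmonic, 1 M) above the separated molecules at ωB97M-V/def2-TZVP//B3LYP-D3(BJ)/def2-SVP in the gas phase. The low-mode treatment there gives a 20.7 kcal/mol barrier in free energy (low modes after Grimme, 1 M) above the separated molecules at ωB97M-V/def2-TZVP//B3LYP-D3(BJ)/def2-SVP in the gas phase.

And if the count starts at the complex that the two molecules form? The saddle point then stands at a 17.1 kcal/mol barrier in electronic energy above the complex of the two partners at ωB97M-V/def2-TZVP//B3LYP-D3(BJ)/def2-SVP in the gas phase. The molar free energy with the low-mode treatment comes to a 17.8 kcal/mol barrier in free energy (low modes after Grimme, 1 M) above the complex of the two partners at ωB97M-V/def2-TZVP//B3LYP-D3(BJ)/def2-SVP in the gas phase.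

How far apart do the two zeros lie? Counted from the complex of the two partners the barrier in electronic energy at B3LYP-D3(BJ)/def2-SVP in the gas phase is 7.8 kcal/mol higher than counted from the separated molecules. One caution: in a basis of this size each partner borrows the other's basis functions once the two are close, which lowers the complex and the transition state by a few kcal/mol against the separated molecules (basis-set superposition).

Where does the step lead? The two sides show a -90.4 kcal/mol reaction energy in electronic energy between the separate, relaxed molecules of the two sides at ωB97M-V/def2-TZVP//B3LYP-D3(BJ)/def2-SVP in the gas phase. The blind forecast of -78.0 kcal/mol for the reaction energy in electronic energy between the separate, relaxed molecules of the two sides at ωB97M-V/def2-TZVP//B3LYP-D3(BJ)/def2-SVP in the gas phase came out 12.4 kcal/mol too high. The path has a -83.8 kcal/mol reaction energy in electronic energy between the minima at the two ends of the path at ωB97M-V/def2-TZVP//B3LYP-D3(BJ)/def2-SVP in the gas phase. It also has a -75.1 kcal/mol reaction energy in electronic energy between the minima at the two ends of the path at B3LYP-D3(BJ)/def2-SVP in the gas phase.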